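The bonds to make and break are read from the labels of `CC[C:4]#[N+:6][CH2-:9].C1CC1[N:1]=[CH2:7]>>CC[C:4]1=[N:6][CH2:9][N:1](C2CC2)[CH2:7]1`. The step drawn here, read from left to right, is a 1,3-dipolar cycloaddition of a nitrile ylide to an imine. The nitrile ylide is a chain of three atoms, C4, N6 and C9. C4 carries an ethyl group and is triple-bonded to N6, which holds a formal plus charge, and C9 is a methylene end with a formal minus charge. The imine has a methylene carbon, C7, double-bonded to N1, and N1 carries a cyclopropyl group. Two bonds form: C4-C7 joins the ethyl-bearing carbon of the ylide to the imine carbon, and C9-N1 joins the methylene end of the ylide to the imine nitrogen. C7-N1 drops to a single bond, and the carbon-nitrogen triple bond of the ylide is drawn as a double bond in the product. New in the product is a neutral five-membered ring of three carbons and two nitrogens. In it, C4 bears the ethyl group and the double bond to N6, N1 has three single bonds, and C7 and C9 are methylene groups. Both barriers are electronic energies in the gas phase, counted from the separated molecules, on geometries from B3LYP-D3(BJ)/def2-SVP. This step's barrier is 5.8 kcal/mol at M06-2X/def2-TZVP and 5.1 kcal/mol at ωB97M-V/def2-TZVP: it moves by -0.7 kcal/mol. Computed alike, 31 steps of its class show a median move of -0.4 kcal/mol; eight of ten are found in the span from -0.6 kcal/mol to -0.1 kcal/mol: this step lies under the lower end of that span. The ωB97M-V/def2-TZVP barrier of a next step computed alike is estimated from its M06-2X/def2-TZVP barrier by adding the class's median, and 0.3 kcal/mol is the allowance: it held in eight of ten or more of these steps. The bare distance between this step's two barriers is 0.7 kcal/mol; after the median is added the sum, 5.4 kcal/mol, stands 0.3 kcal/mol away, within the allowance; that allowance is the span's longer side from the median: a step can lie beyond the end nearer the median and within the allowance. This step is one of the 31 steps counted.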